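`O=[N+]([O-])c1cccc([C:7]2=[C:9](Cl)[CH2:4][C:2](=[O:3])[CH2:5]2)c1`

C4-C2, C5-C2, C4-C9, C7-C5, C2-O3 and C9-C7 are the bonds to look at in `O=[N+]([O-])c1cccc([C:7]2=[C:9](Cl)[CH2:4][C:2](=[O:3])[CH2:5]2)c1>>[O+:3]#[C-:2].O=[N+]([O-])c1cccc([C:7]([C:9](Cl)=[CH2:4])=[CH2:5])c1`.

As drawn, from left to right, this step is a cheletropic loss of carbon monoxide from a cyclic ketone to a diene.

What is the starting molecule? The reactant `[O:3]=[C:2]1[CH2:4][C:9](Cl)=[C:7](c2cccc([N+](=O)[O-])c2)[CH2:5]1` is a cyclic ketone with a five-membered ring of carbon atoms, which runs C2, C4, C9, C7, C5 and back to C2. C2 is the carbonyl carbon and carries O3. Its two ring neighbours, C4 and C5, are methylene carbons. The ring's one carbon-carbon double bond is C9-C7, with C9 joined to C4 and C7 joined to C5.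

What sits on the reacting atoms? C9 bears a chlorine atom. C7 bears a benzene ring, which has a nitro group at the meta position to C7. The nitro group is drawn with a positive nitrogen and a negative oxygen.

Which bonds are lost? C4-C2 breaks, and C5-C2 breaks in the same step. These two ring bonds are the ones that C2 has to carbon. The drawing has no new bond between atoms that were apart in the reactant.

Which bonds change their order? C4-C9 rises to a double bond. C7-C5 rises to a double bond. C9-C7 drops to a single bond. C2-O3, a double bond in the ketone, rises to a triple bond.

What is new on the product side? The ring has gone, and `C=C(Cl)C(=C)c1cccc([N+](=O)[O-])c1` is an open chain with two methylene ends, joined to a separate molecule, in the sense of the same arrow, `[C-:2]#[O+:3]`, which has a negative formal charge on C2 and a positive one on O3.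

Both barriers count from the reactant at its lowest located minimum, at B3LYP-D3(BJ)/def2-SVP, with geometries and harmonic frequencies of that level, as an ideal gas at 298.15 K and 1 atm; in this class one molecule passes through the saddle point.

A Gibbs free energy of activation adds to the electronic barrier the changes in zero-point energy, thermal enthalpy and, times minus the temperature, entropy.

This reaction's barrier: 56.4 kcal/mol in electronic energy, 53.4 kcal/mol in free energy; the correction is -3.0 kcal/mol.

The entropy term alone comes to -0.6 kcal/mol: a single molecule keeps its translation and nearly all its rotation on the way to the saddle point.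

383 reactions counted for the class: a median correction of -3.0 kcal/mol, four in five between -3.6 kcal/mol and -2.4 kcal/mol; here it lies inside that range.

For a further reaction of the class: its electronic barrier less 3.0 kcal/mol, margin 0.6 kcal/mol: enough in at least four of five counted reactions.

Here: 56.4 kcal/mol less 3.0 kcal/mol leaves 53.4 kcal/mol, against 53.4 kcal/mol computed: 0.0 kcal/mol apart, inside the margin.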